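Notes to self. Start at the reactant end of the path, where no bond has started to change and both molecules are still whole. Written out, the step is `[CH:6]#[N+:8][O-:5].COC[C:9](C(F)F)=[O:2]>>COC[C@@:9]1(C(F)F)[O:5][N:8]=[CH:6][O:2]1`. The step drawn here, read from left to right, is a 1,3-dipolar cycloaddition of a nitrile oxide to a carbonyl group.

The nitrile oxide is `[CH:6]#[N+:8][O-:5]`, a chain of three heavy atoms: C6, N8, O5. C6 carries one hydrogen and nothing else, and it is triple-bonded to N8. N8 bears the formal plus charge and O5 the formal minus charge. The two ends of the chain are C6 and O5, and these are the atoms that get new partners.

The other molecule is the ketone `COC[C:9](C(F)F)=[O:2]`. C9 is the carbonyl carbon, double-bonded to O2, and it bears no hydrogen. Its two other substituents are a difluoromethyl group and a methoxymethyl group. Both fluorines stand on the carbon attached to C9. The methoxymethyl group reaches C9 through its methylene carbon, and the ether oxygen stands on that methylene.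

Now what has to change. Two bonds form: C6-O2 and O5-C9. Each joins one end of the chain to one atom of the carbonyl group, with C6 taking the oxygen and O5 taking the carbon. C6-N8 drops to a double bond. O2-C9 drops to a single bond. N8-O5 is drawn as a single bond on both sides of the arrow. No bond breaks as drawn. At the saddle point the reacting atoms C6, N8, O5, C9 and O2 form a ring of five atoms.

The product is `COC[C@@:9]1(C(F)F)[O:5][N:8]=[CH:6][O:2]1`. Going round its ring: C9, O5, N8, C6, O2 and back to C9. N8 and C6 are joined by the double bond, and C6 keeps its hydrogen. O5 is bonded to N8 and C9, O2 to C6 and C9. C9 now has four neighbours where it had three: the two ring oxygens, the difluoromethyl group and the methoxymethyl group. The product is drawn with a defined configuration at that carbon. The formal charges on N8 and O5 are gone.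

Counted from the complex of the two partners, the energies are electronic, at B3LYP-D3(BJ)/def2-SVP in the gas phase; how far a bond has come is measured by the share made of its change in Wiberg bond order from end to end of the path. The barrier comes to 15.5 kcal/mol, the reaction energy to -29.8 kcal/mol. At the saddle point C6-O2 measures 1.99 Å (bond order 0.31) and O5-C9 measures 2.08 Å (bond order 0.31). On the mean the two forming bonds have come 30% of their way at the saddle point; the 50 steps of its class computed alike show a median of 30%, eight of ten between 27% and 31%: this step lies at that median. Halved at the median of their reaction energies, -28.4 kcal/mol, these steps show a median of 29% at the saddle points of the more downhill half and of 31% in the other half: in this class the bonds have come less far at the saddle points of the more downhill steps; this step is of the more downhill half. Taken class by class, 154 classes computed alike: the classes' saddle points lie at a median of 26% in the third with the most downhill median reaction energies (-108.0 kcal/mol to -35.0 kcal/mol), 39% in the middle third, 51% in the third at the uphill end (-10.0 kcal/mol to +38.3 kcal/mol); this step's class, at -28.4 kcal/mol, belongs to the middle third; for related steps textbooks know this direction, the more downhill the earlier the saddle point, as the Hammond postulate. Eight of ten or more of the steps of this step's class keep within 3 points of its median; allow for as much on a next step of the class; less far the more downhill that next step is.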